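Question: what barrier does this one saddle point carry at each level of theory, and how far does that number differ from level to level?

The structures as drawn are `FC(F)(F)/[CH:4]=[CH:5]/[CH:8]=[CH2:7].Brc1ccc(C[CH:3]=[O:6])cc1>>FC(F)(F)[C@@H:4]1[CH:5]=[CH:8][CH2:7][C@H:3](Cc2ccc(Br)cc2)[O:6]1`. In the open-chain molecule a trifluoromethyl group sits on C4 and C7 is a methylene end, with C5 and C8 between them, each bearing one hydrogen. In the other molecule C3 is an aldehyde carbon, double-bonded to O6, and it carries a methylene group leading to a benzene ring with a bromine in the para position. As drawn, from left to right, this step is a hetero-Diels-Alder reaction of a diene with a heterodienophile.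

Two bonds form: C7-C3 and C4-O6. C8-C5 rises to a double bond, while C5-C4, C7-C8 and C3-O6 each drops to a single bond. At the saddle point the reacting atoms form a ring of six atoms, and the transition state is endo. The saddle point and the minima on both sides were optimised at B3LYP-D3(BJ)/def2-SVP, and every other level is a single point on those geometries.

This leaves three open questions. What does each single-point level do to the barrier? What barrier stands at each level? What reaction energy goes with each?

Here the level is B3LYP-D3(BJ)/def2-SVP in the gas phase, energies are told in electronic energy and a barrier is measured from the separated molecules, save where something else is named. Take the level with the same basis set and its dispersion term removed from the name. With B3LYP-D3(BJ)/def2-SVP as the reference, B3LYP/def2-SVP//B3LYP-D3(BJ)/def2-SVP gives a barrier, counted from the separated molecules, that is 12.6 kcal/mol higher, in electronic energy in the gas phase. Then comes the level with the other basis set. With B3LYP-D3(BJ)/def2-SVP as the reference, B3LYP/6-31G(d)//B3LYP-D3(BJ)/def2-SVP gives a barrier, counted from the separated molecules, that is 11.6 kcal/mol higher, in electronic energy in the gas phase (this shift includes the effect of dropping the dispersion correction).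

Now the barriers themselves, in that order of levels. On its own geometries, this saddle point carries a 17.6 kcal/mol barrier in electronic energy above the separated molecules at B3LYP-D3(BJ)/def2-SVP in the gas phase. The first single point yields a 30.2 kcal/mol barrier in electronic energy above the separated molecules at B3LYP/def2-SVP//B3LYP-D3(BJ)/def2-SVP in the gas phase. The second single point, on the same structures, yields a 29.2 kcal/mol barrier in electronic energy above the separated molecules at B3LYP/6-31G(d)//B3LYP-D3(BJ)/def2-SVP in the gas phase.

The two ends of the step come next, in the same order. The calculation finds a reaction energy of -26.9 kcal/mol in electronic energy between the separate, relaxed molecules of the two sides at B3LYP-D3(BJ)/def2-SVP in the gas phase. The first single point on these minima yields a reaction energy of -18.1 kcal/mol in electronic energy between the separate, relaxed molecules of the two sides at B3LYP/def2-SVP//B3LYP-D3(BJ)/def2-SVP in the gas phase. For the second single point the step has a reaction energy of -18.4 kcal/mol in electronic energy between the separate, relaxed molecules of the two sides at B3LYP/6-31G(d)//B3LYP-D3(BJ)/def2-SVP in the gas phase.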